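In `O=C1CC[N+:8](=[CH2:3])[N-:5]1.C1CC([CH:7]=[CH2:2])C1>>O=C1CC[N:8]2[CH2:3][C@@H:7](C3CCC3)[CH2:2][N:5]12`, the reacting atoms of the cyclic partner are C3, a methylene carbon double-bonded to N8, and N5, which is bonded to N8 and to a carbonyl carbon. As drawn, from left to right, this step is a 1,3-dipolar cycloaddition of an azomethine imine to an alkene. N8 and N5 lie in the five-membered ring of `[CH2:3]=[N+:8]1CCC(=O)[N-:5]1`, which runs from N8 through two methylene groups to the carbonyl carbon and closes at N5; N8 carries the formal positive charge and N5 the formal negative charge. In the alkene `[CH2:2]=[CH:7]C1CCC1`, C2 is a terminal methylene carbon, and C7 bears one hydrogen and a cyclobutyl group. Two bonds form: C3-C7 joins the methylene end of the dipole to the substituted alkene carbon, and N5-C2 joins the negatively charged nitrogen to the terminal alkene carbon. C3-N8 drops to a single bond, and C7-C2 drops to a single bond. The product `O=C1CC[N:8]2[CH2:3][C@@H:7](C3CCC3)[CH2:2][N:5]12` contains a new five-membered ring of N8, C3, C7, C2 and N5, fused to the original ring along the bond between the two nitrogens; C7 is now a stereocentre bearing the cyclobutyl group, and both nitrogens are neutral. Gas phase, electronic energies, barriers from the separated molecules; the geometries come from B3LYP-D3(BJ)/def2-SVP. The barrier of this step: 15.5 kcal/mol at B3LYP/def2-SVP; 6.1 kcal/mol at B3LYP-D3(BJ)/def2-SVP; the move, -9.4 kcal/mol. The moves of 339 steps computed alike in its class have the median -9.6 kcal/mol; eight of ten of those steps lie between -10.8 kcal/mol and -8.3 kcal/mol: this step lies inside that span. On a next step computed alike the B3LYP/def2-SVP barrier and the class's median together estimate the barrier that B3LYP-D3(BJ)/def2-SVP would give, allowance 1.3 kcal/mol: in eight of ten cases or more a counted step stayed within the allowance. By themselves this step's two barriers differ by 9.4 kcal/mol; once the median is added the distance is 0.2 kcal/mol (the sum: 5.9 kcal/mol): within the allowance. This step is one of the 339 steps counted.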